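How far along its path does the saddle point of this step lie, and where does that place the step among others of its class? At the reactant end of the path, before any bond has started to change, the molecule stands on the left of this scheme, and the product stands on the right: `C[SiH:4](C)[CH2:8]/[CH:1]=[CH:3]/c1ccc([N+](=O)[O-])cc1>>C[SiH:4](C)[C@@H:3](c1ccc([N+](=O)[O-])cc1)[CH:1]=[CH2:8]`. As drawn, from left to right, this step is a 1,3-silyl shift of an allylsilane.

The answer begins with what each reacting atom carries in the reactant. Si4 is a silicon atom with two methyl groups and one hydrogen, and its fourth bond goes to C8. C8 is a methylene carbon: besides Si4 it carries two hydrogens and is joined to C1. C1 carries one hydrogen and is doubly bonded to C3, and that double bond is drawn trans, with C8 and the aromatic ring on opposite sides of it. C3 carries one hydrogen and a benzene ring, and this ring bears a nitro group at the position para to C3. The three carbons C8, C1 and C3 thus form a chain with silicon at one end and the aromatic ring at the other.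

In the product the same chain carries silicon at the other end. Si4 now sits on C3, with its two methyl groups and its hydrogen still in place. C3 therefore bears four different groups: the dimethylsilyl group, the nitro-substituted benzene ring, a hydrogen and C1. It is a stereocentre, and the product is drawn with one defined configuration at it. C1 and C8 have become a vinyl group, with C8 as its methylene end.

Four bonds change in this one step. The bond Si4-C3 forms. The bond Si4-C8 breaks. C8-C1 rises to a double bond, and C1-C3 drops to a single bond. No bond of the benzene ring or the nitro group stands among these four, and the methyl groups on silicon keep their bonds to it. What remains to be asked is how far Si4-C3 and Si4-C8 have changed at the saddle point, and how that compares across the class.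

Counted from the minimum at the reactant end of the path, the energies are electronic, at B3LYP-D3(BJ)/def2-SVP in the gas phase; how far a bond has come is measured by the share made of its change in Wiberg bond order from end to end of the path. 45.6 kcal/mol up to the saddle point, +5.7 kcal/mol from end to end of the path. The saddle point has Si4-C3 at 2.40 Å (bond order 0.21) and Si4-C8 at 2.52 Å (bond order 0.17). There the two forming and breaking bonds have come 54% of their way on the mean; in its class, 45 steps computed alike, the median is 52% and eight of ten lie between 50% and 54%: this step lies at the upper edge of that span, within a point of its end. Halved at the median of their reaction energies, +4.2 kcal/mol, these steps show a median of 51% at the saddle points of the less uphill half and of 53% in the other half: in this class the bonds have come less far at the saddle points of the less uphill steps; this step is of the more uphill half. Three classes computed alike, in the order of their median reaction energies, each with that median and with the median of how far the bonds have come at its saddle points: a 1,3-dipolar cycloaddition of a nitrile oxide to an alkene, 1,474 steps: -34.6 kcal/mol, 26%; a 1,3-shift of a silyl group from carbon to oxygen, 56 steps: -7.7 kcal/mol, 54%; this step's class, 45 steps: +4.2 kcal/mol, 52%. In 0 of every 100 steps of this step's class the bond that stands in Si4-C3's place is further along at the saddle point than the one in Si4-C8's, in 100 the other way round; in 0 the two are level or no call can be made; in this step Si4-C8 is the further along. In this step's class the bonds have come within 2 points of the class's median in eight of ten or more of the steps: so much to allow for on a next step of the class; less far the less uphill that next step is. At the more reliable ωB97M-V/def2-TZVP the median reaction energy for the 1,3-dipolar cycloaddition of a nitrile oxide to an alkene would be about -45 kcal/mol in place of -34.6 kcal/mol.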